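Look first at what the drawing gives you: `COC[C:2]1(COC)[N:5]=[N:6][CH2:3][S:1]1`. The ring has five members. C2 carries two methoxymethyl groups and is bonded to S1 and N5, while C3 is a plain methylene between S1 and N6. Now the whole step: `COC[C:2]1(COC)[N:5]=[N:6][CH2:3][S:1]1>>COC[C-:2](COC)[S+:1]=[CH2:3].[N:5]#[N:6]`. Which bonds must go? C3-N6 and N5-C2 break, the two ring bonds on either side of the nitrogen pair. Sulfur stays joined to C2 and C3, and N5 and N6 leave as dinitrogen.

The step drawn here, read from left to right, is a loss of dinitrogen from a 2,5-dihydro-1,3,4-thiadiazole to a reactive thiocarbonyl ylide, which goes on to a thiirane in the Barton-Kellogg olefination.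

How high should the barrier be? The forecaster reasoned that C2 could carry the carbanion character of the ylide, with the ether oxygens helping inductively. It expected the two methoxymethyl groups to lower the barrier relative to an unsubstituted ring. It also expected the push toward the nitrogen triple bond to drive the loss. And where should the products lie? The forecaster reasoned that the gain from the triple bond would be offset by the cost of turning two single bonds into a zwitterionic ylide. It expected the ether groups to help the anionic carbon only weakly and the products to sit above the reactant on electronic energy.

Now to the calculation. Energies are given in electronic energy at ωB97M-V/def2-TZVP//B3LYP-D3(BJ)/def2-SVP in the gas phase, unless something else is named, and a barrier is counted from the reactant at its lowest located minimum. For this saddle point the calculation gives a 32.8 kcal/mol barrier in electronic energy above the reactant at its lowest located minimum at ωB97M-V/def2-TZVP//B3LYP-D3(BJ)/def2-SVP in the gas phase. The blind forecast of 29.0 kcal/mol for the barrier in electronic energy above the reactant at its lowest located minimum at ωB97M-V/def2-TZVP//B3LYP-D3(BJ)/def2-SVP in the gas phase lies 3.8 kcal/mol under the calculated value.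

That is one number, so what else can "the barrier" mean? Take the zero-point energy first: you arrive at a 30.5 kcal/mol barrier in electronic energy with zero-point energy above the reactant at its lowest located minimum at ωB97M-V/def2-TZVP//B3LYP-D3(BJ)/def2-SVP in the gas phase. Enthalpy comes next, with a 30.7 kcal/mol barrier in enthalpy above the reactant at its lowest located minimum at ωB97M-V/def2-TZVP//B3LYP-D3(BJ)/def2-SVP in the gas phase. In free energy you have a 30.4 kcal/mol barrier in free energy (harmonic, 1 atm) above the reactant at its lowest located minimum at ωB97M-V/def2-TZVP//B3LYP-D3(BJ)/def2-SVP in the gas phase.

What about the soft vibrations? The treatment of low modes after Grimme gives each vibration an entropy between that of a harmonic oscillator and that of a free rotor, closer to the rotor the softer the vibration, while zero-point energy and enthalpy stay harmonic. That treatment brings a 30.4 kcal/mol barrier in free energy (low modes after Grimme, 1 atm) above the reactant at its lowest located minimum at ωB97M-V/def2-TZVP//B3LYP-D3(BJ)/def2-SVP in the gas phase. Now change the standard state, and you find a 30.4 kcal/mol barrier in free energy (harmonic, 1 M) above the reactant at its lowest located minimum at ωB97M-V/def2-TZVP//B3LYP-D3(BJ)/def2-SVP in the gas phase. With the low-mode treatment, the same change brings a 30.4 kcal/mol barrier in free energy (low modes after Grimme, 1 M) above the reactant at its lowest located minimum at ωB97M-V/def2-TZVP//B3LYP-D3(BJ)/def2-SVP in the gas phase.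

From where else can you count? A second starting point gives a 29.3 kcal/mol barrier in electronic energy above the minimum at the reactant end of the path at ωB97M-V/def2-TZVP//B3LYP-D3(BJ)/def2-SVP in the gas phase.

Where does the step lead? The path ends with a 0.9 kcal/mol reaction energy in electronic energy between the minima at the two ends of the path at ωB97M-V/def2-TZVP//B3LYP-D3(BJ)/def2-SVP in the gas phase. The calculation also has a 5.4 kcal/mol reaction energy in electronic energy between the minima at the two ends of the path at B3LYP-D3(BJ)/def2-SVP in the gas phase. The step closes with a 5.5 kcal/mol reaction energy in electronic energy between the separate, relaxed molecules of the two sides at ωB97M-V/def2-TZVP//B3LYP-D3(BJ)/def2-SVP in the gas phase. The blind forecast of 8.0 kcal/mol for the reaction energy in electronic energy between the separate, relaxed molecules of the two sides at ωB97M-V/def2-TZVP//B3LYP-D3(BJ)/def2-SVP in the gas phase lies 2.5 kcal/mol over the calculated value.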